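In `[OH+]=C([CH:7]=[CH2:6])/[CH:2]=[CH:3]/c1ccc(C(F)(F)F)cc1>>OC1=[CH:2][C@H:3](c2ccc(C(F)(F)F)cc2)[CH2:6][CH+:7]1`, C6-C3 is the bond to be made, C6-C7 drops to a single bond, and C2-C3 drops to a single bond. As drawn, from left to right, this step is a Nazarov cyclisation.

The reactant, `[CH2:6]=[CH:7]C(=[OH+])/[CH:2]=[CH:3]/c1ccc(C(F)(F)F)cc1`, is a ketone protonated at oxygen, and the formal positive charge stands on that oxygen. The carbonyl carbon carries no label and bears two alkenyl arms. One arm is a plain vinyl group: C7 is its inner carbon, bonded to the carbonyl carbon and bearing one hydrogen, and C6 is its methylene end. The other arm is a trans double bond between C2 and C3. C2 is bonded to the carbonyl carbon and bears one hydrogen. C3 bears one hydrogen and a phenyl ring, and that ring has a trifluoromethyl group para to its link with C3. Read along the skeleton, C6, C7, the carbonyl carbon, C2 and C3 make a chain of five carbon atoms, with C6 and C3 as its two ends.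

The new C6-C3 bond joins those two ends and closes a five-membered carbocycle, drawn as `OC1=[CH:2][C@H:3](c2ccc(C(F)(F)F)cc2)[CH2:6][CH+:7]1`. In this product, C3 is a stereocentre bearing its hydrogen, the aryl ring and the new bond to the methylene carbon C6. The formerly carbonyl carbon now bears a hydroxyl group and a double bond to C2, and the formal positive charge stands on C7.

Both barriers count from the reactant at its lowest located minimum, at B3LYP-D3(BJ)/def2-SVP in the gas phase, with geometries and harmonic frequencies of that level; in this class one molecule passes through the saddle point. The energy that vibrations keep at absolute zero, the zero-point energy, differs between starting point and saddle point: that difference is added. A correction of -0.8 kcal/mol leads from 27.0 kcal/mol in electronic energy to 26.2 kcal/mol with zero-point energy. 133 reactions of the class are counted: their median correction is -0.8 kcal/mol, and four of five run from -1.0 kcal/mol to -0.5 kcal/mol. Taking 0.8 kcal/mol off the electronic barrier of each of these reactions gave the one with zero-point energy to within 0.3 kcal/mol in at least four cases in five: the margin to keep. For this reaction the median correction gives 26.2 kcal/mol, the computed barrier 26.2 kcal/mol: a gap of 0.0 kcal/mol, inside the margin.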